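Take the reaction as drawn, `N#CC/[CH:9]=[S+:3]/[O-:4].CC[C:7]#[C:6]C(=O)OC>>CC[C:7]1=[C:6](C(=O)OC)[O:4][S:3][C@@H:9]1CC#N`, and look at what sits on the reacting atoms. On the left, C9 carries one hydrogen and a methylene group, and that methylene ends in a cyano group. C9 is double-bonded to S3, and S3 is bonded to O4, with a formal plus charge on S3 and a formal minus charge on O4. In the other partner, C7 and C6 are the two ends of a triple bond. C7 carries an ethyl group. C6 carries a methyl ester, joined through its carbonyl carbon. So each alkyne carbon bears one substituent, and the two substituents differ, while the sulfine carbon bears one substituent besides its hydrogen. The step drawn here, read from left to right, is a 1,3-dipolar cycloaddition of a sulfine (a thiocarbonyl oxide) to an alkyne.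

Now the bookkeeping, atom by atom, the way I check any drawn scheme. Two bonds form: C9-C7 joins carbon to carbon, and O4-C6 joins the sulfine oxygen to the ester-bearing carbon of the alkyne. C9-C7 and O4-C6 form in the same step. Nothing leaves: every atom of both partners turns up in the product. C9-S3 drops to a single bond. C7-C6 is drawn triple on the left and double on the right. The formal charges on S3 and O4 are gone, and the product is drawn neutral throughout.

Walk round the product ring and you meet C7, C6, O4, S3, C9 and then C7 again: five atoms, with S3 and O4 bonded to each other. The ethyl group stays on C7, and the methyl ester stays on C6, which now also holds O4. C9 has gone from three neighbours to four: its hydrogen, the methylene with the cyano group, S3 and C7. The product is drawn with a defined configuration at C9. The cyano group and the ester are drawn the same on both sides. At the saddle point, the reacting atoms form a ring of five atoms.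

At B3LYP-D3(BJ)/def2-SVP in the gas phase: electronic energies, counted from the complex of the two partners; a bond's progress is the share made of its change in Wiberg bond order between the path's two ends. 23.3 kcal/mol is the barrier, -54.8 kcal/mol the reaction energy. At the saddle point C9-C7 measures 2.17 Å (bond order 0.37) and O4-C6 measures 2.22 Å (bond order 0.25). The 405 steps of its class, computed alike, have a median of 30% for how far the two forming bonds have come at the saddle point, and eight of ten lie between 28% and 31%; here it is 31% on the mean: this step lies at the upper edge of that span, within a point of its end. Cut in two at their median reaction energy, -57.5 kcal/mol, these steps stand so: the more downhill half has its saddle points at a median of 29%, the other half at 30%: within a point of each other: in this class the two halves do not part; this step is of the less downhill half. Beside two other classes computed alike, from the most downhill on, each with its median reaction energy and the median of how far the bonds have come at its saddle points: this step's class, 405 steps: -57.5 kcal/mol, 30%; a loss of carbon dioxide from a beta-lactone ([2+2] cycloreversion to an alkene), 142 steps: -14.7 kcal/mol, 59%; a cheletropic loss of sulfur dioxide from a 3-sulfolene to a diene, 408 steps: +1.1 kcal/mol, 54%. Eight of ten or more of the steps of this step's class keep within 2 points of its median; allow for as much on a next step of the class. A basis as small as def2-SVP describes oxidised sulfur poorly. On the same geometries the more reliable ωB97M-V/def2-TZVP gives this step a barrier of 29.3 kcal/mol and a reaction energy of -46.8 kcal/mol. At ωB97M-V/def2-TZVP the median reaction energy for this step's class would be about -50 kcal/mol in place of -57.5 kcal/mol. At ωB97M-V/def2-TZVP the median reaction energy for the cheletropic loss of sulfur dioxide from a 3-sulfolene to a diene would be about +14 kcal/mol in place of +1.1 kcal/mol.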